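`FC(F)[C:8]#[N+:9][S-:5].COC(=O)O[CH:1]=[C:4](C)C`

Start with what sits on the reacting atoms. In the alkene, C1 carries one hydrogen and the oxygen of a methyl carbonate group, while C4 carries two methyl groups. In the other molecule, C8 carries a difluoromethyl group and is triply bonded to N9, and N9 is joined to the end sulfur S5, with a formal plus charge on N9 and a formal minus charge on S5. The reaction as drawn is `FC(F)[C:8]#[N+:9][S-:5].COC(=O)O[CH:1]=[C:4](C)C>>COC(=O)O[C@@H:1]1[C:8](C(F)F)=[N:9][S:5][C:4]1(C)C`.

As drawn, from left to right, this step is a 1,3-dipolar cycloaddition of a nitrile sulfide to an alkene.

Reading across the drawing, C8-C1 forms and S5-C4 forms. C1-C4 drops to a single bond. C8-N9 is drawn triple on the left and double on the right. The product has a five-membered ring with sulfur and nitrogen side by side, and the carbonate group stays on C1.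

Anyone planning this step wants to know how high the barrier is, and a barrier always belongs to a level. Here the saddle point and the minima on both sides were optimised at B3LYP-D3(BJ)/def2-SVP in gas phase. Each other level is a single-point energy on those geometries. How far does the barrier differ from one level to the next? And what happens to the energy between the two sides of the reaction?

Unless something else is named, an energy here is an electronic energy at B3LYP-D3(BJ)/def2-SVP in the gas phase, and a barrier is counted from the separated molecules. Take the basis sets one after another. Set against B3LYP-D3(BJ)/def2-SVP, B3LYP-D3(BJ)/6-31G(d)//B3LYP-D3(BJ)/def2-SVP moves the barrier, counted from the separated molecules, by 0.2 kcal/mol, which counts as about the same, both in electronic energy in the gas phase. Now the next basis set. Set against B3LYP-D3(BJ)/def2-SVP, B3LYP-D3(BJ)/def2-TZVP//B3LYP-D3(BJ)/def2-SVP raises the barrier, counted from the separated molecules, by 4.6 kcal/mol, both in electronic energy in the gas phase. Then comes a different functional with its own basis set. Set against B3LYP-D3(BJ)/def2-SVP, M06-2X/6-311+G(d,p)//B3LYP-D3(BJ)/def2-SVP raises the barrier, counted from the separated molecules, by 5.1 kcal/mol, both in electronic energy in the gas phase.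

Now the barriers themselves: with the saddle point and the minima on both sides kept as optimised at B3LYP-D3(BJ)/def2-SVP, the barrier in electronic energy above the separated molecules in the gas phase comes to 3.1 kcal/mol at B3LYP-D3(BJ)/def2-SVP, 3.3 kcal/mol at B3LYP-D3(BJ)/6-31G(d), 7.7 kcal/mol at B3LYP-D3(BJ)/def2-TZVP and 8.1 kcal/mol at M06-2X/6-311+G(d,p).

The two ends of the step remain, the separate starting molecules on the left and the ring on the right. For these ends the calculation has a reaction energy in electronic energy between the separate, relaxed molecules of the two sides at B3LYP-D3(BJ)/def2-SVP in the gas phase that comes to -50.0 kcal/mol. The first of the other basis sets brings a reaction energy in electronic energy between the separate, relaxed molecules of the two sides at B3LYP-D3(BJ)/6-31G(d)//B3LYP-D3(BJ)/def2-SVP in the gas phase that comes to -50.7 kcal/mol. The next one brings a reaction energy in electronic energy between the separate, relaxed molecules of the two sides at B3LYP-D3(BJ)/def2-TZVP//B3LYP-D3(BJ)/def2-SVP in the gas phase that comes to -45.9 kcal/mol. The remaining level brings a reaction energy in electronic energy between the separate, relaxed molecules of the two sides at M06-2X/6-311+G(d,p)//B3LYP-D3(BJ)/def2-SVP in the gas phase that comes to -55.0 kcal/mol.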